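On seeing the structures, the forecaster pictured a furan ring bridged by a two-carbon unit with two trifluoromethyl groups.

The step as drawn is `FC(F)(F)[C:5]1=[C:3](C(F)(F)F)[C@:6]2(c3ccccc3Cl)O[C@H:9]1[CH:8]=[CH:4]2>>FC(F)(F)[C:5]#[C:3]C(F)(F)F.Clc1ccccc1-[c:6]1o[cH:9][cH:8][cH:4]1`.

As drawn, from left to right, this step is a retro-Diels-Alder loss of an alkyne from a 7-oxanorbornadiene to a furan.

C3 and C5 each carry a trifluoromethyl group. The bridging oxygen joins C6 to C9, and C6 also bears the chlorophenyl group, while C9 carries a hydrogen. C4-C8 is drawn double in the reactant, as is C5-C3. C6-C3 and C9-C5 are the two bonds that break. The atoms C6, C4, C8, C9 and the oxygen make up the five-membered ring of the furan on the right.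

How high should the barrier be? The forecaster reasoned that the regained furan ring would give a strong driving force. It argued, mistakenly, that the trifluoromethyl groups would stabilize the triple bond that forms, when such strong σ acceptors in fact destabilize an alkyne. It concluded that the barrier should sit beneath that of a plain hydrocarbon fragmentation of this kind.

Which bond should stretch further? The forecaster reasoned that electron deficiency or radical character at C6 would find support in the aryl ring and the oxygen lone pair. It judged C9 to be a mere methine next to oxygen. It expected C6-C3 to be the longer bond at the transition state.

What should the transition state look like? The forecaster reasoned that a step with a strong driving force should have no late saddle. It mistakenly pictured two bonds stretched to a like degree as the mark of a central one, when that marks only a synchronous one. It concluded that the saddle would be central.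

Now the climb itself, for which energies are given in electronic energy with zero-point energy at ωB97M-V/def2-TZVP//B3LYP-D3(BJ)/def2-SVP in the gas phase, unless something else is named, and a barrier is counted from the minimum at the reactant end of the path. In the calculation, the path runs in one stage. The barrier in electronic energy with zero-point energy above the minimum at the reactant end of the path in the gas phase, always with the saddle point and the minima on both sides as optimised at B3LYP-D3(BJ)/def2-SVP, comes to 27.0 kcal/mol at B3LYP-D3(BJ)/def2-SVP, 24.6 kcal/mol at B3LYP-D3(BJ)/def2-TZVP, 32.4 kcal/mol at M06-2X/6-31G(d), 34.9 kcal/mol at ωB97X-D/def2-SVP and 33.9 kcal/mol at ωB97M-V/def2-TZVP. The blind forecast of 27.0 kcal/mol for the barrier in electronic energy with zero-point energy above the minimum at the reactant end of the path at ωB97M-V/def2-TZVP//B3LYP-D3(BJ)/def2-SVP in the gas phase was 6.9 kcal/mol too low.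

The two ends of the path are separated by a 15.7 kcal/mol reaction energy in electronic energy with zero-point energy between the minima at the two ends of the path at ωB97M-V/def2-TZVP//B3LYP-D3(BJ)/def2-SVP in the gas phase. At this level and between these minima the step is uphill, so the guess of a strong driving force does not hold.

What does a surrounding medium do to the climb? Going from the gas phase to the SMD (solvation model based on density) continuum model of acetonitrile at B3LYP-D3(BJ)/def2-SVP, in electronic energy, moves the barrier, counted from the reactant at its lowest located minimum, by 0.8 kcal/mol, which counts as about the same. Going from the gas phase to the SMD (solvation model based on density) continuum model of toluene at B3LYP-D3(BJ)/def2-SVP, in electronic energy, moves the barrier, counted from the reactant at its lowest located minimum, by 0.2 kcal/mol, which counts as about the same.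

Next comes the geometry of the saddle point, bond by bond. The optimised structure of the reactant has a C6-C3 distance of 1.58 Å at the reactant end of the path, and the saddle point has a C6-C3 distance of 2.32 Å at the transition state. The forecast of 2.30 Å for C6-C3 was 0.02 Å too short, which counts as a hit.

The second breaking bond comes with a C9-C5 distance of 1.56 Å at the reactant end of the path, and the saddle point has a C9-C5 distance of 2.04 Å at the transition state. The forecast of 2.15 Å for C9-C5 was 0.11 Å too long, which counts as a hit.

How far have the bonds come at that point? By bond order is meant the Wiberg bond order in the IAO basis, by charge the IAO charge, at B3LYP-D3(BJ)/def2-SVP. The two breaking bonds show a C6-C3 bond order of 0.29 at the transition state and a C9-C5 bond order of 0.42. Within the furan ring in the making, the computed structure has a C6-C4 bond order of 1.27, a C4-C8 bond order of 1.57 and a C8-C9 bond order of 1.26. The departing alkyne unit stands at a C5-C3 bond order of 2.33.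

Expressed as progress, C6-C3 stands at 69% of its change in bond order, and C9-C5 stands at 55% of its change in bond order. The two breaking bonds have made 62% of their change in bond order on average, and the step has a synchronicity of 0.89 at the transition state.

The blind forecast that the transition state would be central does not hold: the transition state is late.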